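`c1cc([C+]([CH:7]=[CH2:6])[CH:1]=[CH2:3])co1>>c1cc(C2=[CH:1][CH2:3][CH2:6][CH+:7]2)co1`

`c1ccc([C+]([CH:7]=[CH2:6])[CH:1]=[CH2:3])cc1>>c1ccc(C2=[CH:1][CH2:3][CH2:6][CH+:7]2)cc1`

The two reactions drawn here belong to one class: read from left to right, each is a 4 pi electrocyclic ring closure of a pentadienyl cation.

The skeleton is common to the 3-furyl member and the phenyl member: an unlabelled carbon bears the formal positive charge and carries three groups, namely two vinyl arms and one ring substituent. In one arm, C1 stands on the unlabelled carbon and C3 is the methylene end. In the other arm, C7 stands on the unlabelled carbon and C6 is the methylene end. Both members close by joining these two ends: C6-C3 forms, and no bond breaks outright. C1-C3 drops to a single bond, and C6-C7 drops to a single bond. The bond from the unlabelled carbon to C1 is drawn double in the products, and C7 bears the formal positive charge there. The one change between the members is the ring substituent. The 3-furyl member carries a five-membered ring holding one oxygen, and the phenyl member carries a six-membered carbon ring. This group stands on the unlabelled carbon, which is bonded to C1 and C7 and lies two bonds from C3 and from C6. Each product is a five-membered carbon ring that bears the group as a substituent on a ring double bond.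

The geometries come from B3LYP-D3(BJ)/def2-SVP for both levels; the kind of energy and the medium stay the same throughout: electronic energy, in the gas phase; two barriers that lie 1.0 kcal/mol or less apart count as too close to call; the two barriers have the same kind of zero: the reactant at its lowest located minimum.

At M06-2X/def2-TZVP one finds a barrier of 15.2 kcal/mol for the 3-furyl member and of 12.3 kcal/mol for the phenyl member, a gap of 2.9 kcal/mol with the phenyl member as the lower.

The 3-furyl member's barrier stands at 14.3 kcal/mol and the phenyl member's at 11.4 kcal/mol at ωB97M-V/def2-TZVP; the phenyl member's is the lower by 2.9 kcal/mol.

Set against M06-2X/def2-TZVP, ωB97M-V/def2-TZVP moves the 3-furyl member's barrier by -0.9 kcal/mol and the phenyl member's by -0.9 kcal/mol; the gap, the phenyl member's barrier less the 3-furyl member's, stays at -2.9 kcal/mol: unchanged to the tenth.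

Among 44 counted pairs that 31 reactions of the class form, a single barrier moves by a median of 0.9 kcal/mol, the gap of a pair by a median of 0.2 kcal/mol, signs left aside; eight of ten gaps stay within 0.4 kcal/mol; 39 of the pairs have a gap that is called at M06-2X/def2-TZVP: at ωB97M-V/def2-TZVP the order is kept in 37 of these, turned round in none and too close to call in 2; this pair is among those counted.

As for a further pair of this class, the gap at ωB97M-V/def2-TZVP is estimated as the gap at M06-2X/def2-TZVP, plus or minus 0.4 kcal/mol in eight cases of ten; a barrier by itself moves by 0.9 kcal/mol in the median, at least twice as far as a gap (0.2 kcal/mol); the 0.4 kcal/mol comes from the spread of the gaps' moves and says nothing of the error of either level.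

Worked on this pair: a move of 0.0 kcal/mol, within the allowance of 0.4 kcal/mol; the order of the two holds, with the phenyl member the lower at M06-2X/def2-TZVP as at ωB97M-V/def2-TZVP.

How often such an estimate holds was counted on some computed cases of the class; for further cases it may hold less often.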